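`CO[C:6]1=[C:2](Cl)[CH2:4][N:5]=[N:3][CH2:7]1`

Note to self: read the ring atom by atom before touching any energy. The methoxy group sits on C6 and the chlorine sits on C2, and these two carbons share the ring's carbon-carbon double bond. C6 is also bonded to the methylene carbon C7, and C2 to the methylene carbon C4. Neither methylene carbon carries a substituent of its own. C7 is bonded to N3, C4 is bonded to N5, and N3 and N5 share a double bond, which closes a six-membered ring. So each reacting carbon-nitrogen bond has a substituted ring carbon right next door: methoxy on the C7 side, chlorine on the C4 side.

The step as drawn: `CO[C:6]1=[C:2](Cl)[CH2:4][N:5]=[N:3][CH2:7]1>>CO[C:6]([C:2](Cl)=[CH2:4])=[CH2:7].[N:5]#[N:3]`.

As drawn, from left to right, this step is a retro-Diels-Alder loss of dinitrogen from a 3,6-dihydropyridazine to a diene.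

Reading the bonds off the drawing: C4-N5 and C7-N3 break, N3-N5 rises to a triple bond in dinitrogen, C4-C2 and C6-C7 rise to double bonds, and C2-C6 drops to a single bond. On the right-hand side the carbons form an open chain of four, C4, C2, C6 and C7, with the chlorine and the methoxy group still on C2 and C6, and the two nitrogens leave as a molecule of their own.

Now what one would expect from those structures alone. The forecaster reasoned that losing dinitrogen should release a large amount of energy, so the transition state should be early. The forecaster thought that six electrons reorganising cooperatively would pass through one transition state in one stage, with no intermediate. The forecaster argued that the methoxy group on C6 should relieve electron deficiency developing at C7 (probably a mistaken premise, since in the reactant this group donates to C2, not C7), so C7-N3 should loosen first. On that premise, the chlorine on C2 was thought to offer C4 less help, so C4-N5 should trail slightly. The forecaster reasoned that two sigma bonds would have to stretch before the nitrogen triple bond paid anything back, which would set the height of the barrier, with some assistance from the methoxy group.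

Then the path, from the reactant end onward. I read it through lengths and bond orders, and charges are IAO charges and bond orders are Wiberg bond orders in the IAO basis. For the energies, barriers are counted from the minimum at the reactant end of the path; unless something else is named they are given in electronic energy, in the gas phase, at B3LYP-D3(BJ)/def2-SVP. The two bonds to watch on the way up are the carbon-nitrogen bonds C4-N5 and C7-N3. Take a point partway up the climb. 24% into the stretch of the path in which the bonds change, the electronic energy at B3LYP-D3(BJ)/def2-SVP in the gas phase stands at 8.8 kcal/mol above the minimum at the reactant end of the path; C4-N5 is 1.70 Å long (bond order 0.73), C7-N3 is 1.80 Å long (0.68).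

Where along this stretch does the saddle point sit? The transition state lies at 31% of the stretch of the path in which the bonds change. The blind forecast that the transition state would be early holds: judged by how far the bond changes have come, the transition state is early.

How high does it stand? The calculation puts the climb at a 9.6 kcal/mol barrier in electronic energy above the minimum at the reactant end of the path at B3LYP-D3(BJ)/def2-SVP in the gas phase. Beside it stands a 12.4 kcal/mol barrier in electronic energy above the minimum at the reactant end of the path at ωB97M-V/def2-TZVP//B3LYP-D3(BJ)/def2-SVP in the gas phase. On the height, the blind forecast of 33.0 kcal/mol for the barrier in electronic energy above the minimum at the reactant end of the path at B3LYP-D3(BJ)/def2-SVP in the gas phase came out 23.4 kcal/mol too high.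

Now each carbon-nitrogen bond on its own, measured against its own total change. C7-N3 reaches half of its change at 36% of the stretch of the path in which the bonds change, and C4-N5 reaches half of its change at 40% of that stretch. The sequence of those two: the blind forecast that C7-N3 would change before C4-N5 along the path stays open: the calculation does not settle it. The forecast that the path would run in one stage holds: along the path the bonds change in one stage.

One more look, at the other edge of the stretch, where the same two bonds are the thing to read again. 100% into the stretch of the path in which the bonds change, the electronic energy at B3LYP-D3(BJ)/def2-SVP in the gas phase stands at 25.4 kcal/mol below the minimum at the reactant end of the path; C4-N5 is 2.51 Å long (bond order 0.05), C7-N3 is 2.55 Å long (0.05).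

The point at 100% of that stretch is not the path's end: its energy stands 11.1 kcal/mol above the minimum at the product end of the path. The step has a -36.5 kcal/mol reaction energy in electronic energy between the minima at the two ends of the path at B3LYP-D3(BJ)/def2-SVP in the gas phase. This step's reaction energy is better taken from ωB97M-V/def2-TZVP, which on the same geometries gives -41.6 kcal/mol.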